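`[CH2:9]=[N+:5]=[N-:2].CS(=O)(=O)[C:1](C)=[CH2:6]`

As drawn, all the substitution at the reacting atoms sits on one carbon. C1 of `CS(=O)(=O)[C:1](C)=[CH2:6]` carries a methyl group and a methylsulfonyl group, whose sulfur is bonded directly to C1 and carries two oxygens and a methyl group of its own. A double bond joins C1 to C6, a methylene end with only hydrogens as substituents. The partner, diazomethane, `[CH2:9]=[N+:5]=[N-:2]`, is a chain of three heavy atoms: the methylene carbon C9, the central nitrogen N5 with a formal positive charge, and the terminal nitrogen N2 with a formal negative charge. C9 bears only hydrogens, and N2 bears no substituent at all.

The whole change is written `[CH2:9]=[N+:5]=[N-:2].CS(=O)(=O)[C:1](C)=[CH2:6]>>CS(=O)(=O)[C@:1]1(C)[CH2:9][N:5]=[N:2][CH2:6]1`. The two molecules join at both ends of the chain. The new bond C9-C1 forms at the substituted carbon, and the new bond N2-C6 forms at the methylene end. In the same step, C9-N5 drops to a single bond and C1-C6 drops to a single bond.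

The product, `CS(=O)(=O)[C@:1]1(C)[CH2:9][N:5]=[N:2][CH2:6]1`, is a neutral five-membered ring that runs through C1, C9, N5, N2 and C6 in that order. The formal charges on N5 and N2 are gone, and these two nitrogens stand side by side in the ring, joined by a double bond as drawn. C9 and C6 are ring methylene groups, each bonded to one nitrogen, and C1 stands between them. C1 keeps its methyl group and its methylsulfonyl group and bears no hydrogen. The sulfur, with its two oxygens and its methyl group, stands outside the ring, attached through C1.

As drawn, this reaction is a 1,3-dipolar cycloaddition of a diazo compound to an alkene; a card of that class is counted over 55 such reactions that we have computed ourselves, each with a path that joins its two ends; all of them are computed here along the path that bonds the substituted carbon of the alkene to the carbon end of the dipole, pair a diazo compound with a 1,1-disubstituted alkene, and vary in the group on the diazo carbon and in the second group on the carbon that bears a methyl group. The level is ωB97M-V/def2-TZVP//B3LYP-D3(BJ)/def2-SVP in the gas phase, the energies are electronic, and a barrier counts from the separated molecules. The card's barriers have a median of 18.8 kcal/mol; eight of ten lie between 13.5 kcal/mol and 24.3 kcal/mol. How far such an estimate carries, the members show: left out in turn and given the median of the others, they are missed by 3.3 kcal/mol on the mean; for 47% of them the estimate lies within two kcal/mol. For this reaction the estimate, the median of the other members, is 19.0 kcal/mol. Its calculated barrier is 10.6 kcal/mol. Against the card's middle eight tenths this barrier lies under the span's lower end. The estimate came out 8.4 kcal/mol too high, a miss larger than the card's mean error of 3.3 kcal/mol. At the saddle point, for C9-C1 eight of ten of the card's reactions have 2.23 Å to 2.31 Å, the card estimates 2.27 Å, and the calculation gives 2.23 Å; for N2-C6 eight of ten of the card's reactions have 2.04 Å to 2.27 Å, the card estimates 2.12 Å, and the calculation gives 2.21 Å. By how far its bonds have changed, this is an early transition state.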